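`Clc1ccccc1/[CH:1]=[CH:6]/[CH2:2][O:5][CH:7]=[CH2:3]`

Six atoms make up the ring in which the bonds change: C1, C6, C2, O5, C7 and C3, taken in that sequence around it, and the transition state holds this ring as a chair. The starting material is `C=COC/C=C/c1ccccc1Cl`, or with labels `Clc1ccccc1/[CH:1]=[CH:6]/[CH2:2][O:5][CH:7]=[CH2:3]`. It is an ether, and its oxygen, O5, carries two different carbon arms. One arm is a vinyl group: C7 sits on O5 and is double-bonded to the methylene end, C3. The other arm is a three-carbon chain: C2 is a methylene group on O5, C2 is joined to C6, and C6 is double-bonded to C1. That double bond is drawn trans. C1 carries one hydrogen and an aryl group, a benzene ring with a chlorine on the ring carbon next to the one attached to C1.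

The whole change, labels included, is `Clc1ccccc1/[CH:1]=[CH:6]/[CH2:2][O:5][CH:7]=[CH2:3]>>Clc1ccccc1[C@H:1]([CH2:3][CH:7]=[O:5])[CH:6]=[CH2:2]`. C3-C1 forms and O5-C2 breaks. C7-O5 rises to a double bond, and C2-C6 rises to a double bond. C3-C7 drops to a single bond, and C6-C1 drops to a single bond.

The product is `[CH2:2]=[CH:6][C@@H:1]([CH2:3][CH:7]=[O:5])c1ccccc1Cl`. O5 is now the oxygen of an aldehyde group, with C7 as its carbon, still bearing its hydrogen. C3 is a methylene group between C7 and C1. C6 and C2 make up a new terminal vinyl group on C1. The chlorinated aryl ring stays on C1, and the chlorine stays where it was on that ring. C1 therefore bears four different groups: hydrogen, the aryl ring, the vinyl group and the chain that ends in the aldehyde. The product is drawn as one configuration at that carbon.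

A card of this reaction's class is counted over 55 reactions that we have computed ourselves, each with a path that joins its two ends; each is, as drawn, a Claisen-type [3,3]-sigmatropic rearrangement of an allyl vinyl or allyl aryl ether, sulfide or amine; all of them are computed here along the path that passes through a chair-shaped saddle point, start from a 6-substituted allyl vinyl ether, and vary in the (E) group on the end carbon of the allyl part. A barrier counts from the minimum at the reactant end of the path; all energies are electronic, at ωB97M-V/def2-TZVP//B3LYP-D3(BJ)/def2-SVP in the gas phase. From 31.0 kcal/mol to 32.4 kcal/mol run the middle eight tenths of the card's barriers; the median of all is 31.7 kcal/mol. Tried on its own members, each left out in turn, the median of the others misses the calculated barrier by 0.4 kcal/mol on the mean; 100% of these estimates lie within two kcal/mol. Left out in its turn, this reaction is given 31.7 kcal/mol. The barrier from the calculation itself is 31.3 kcal/mol. Among the card's barriers this one lies inside the span that holds eight of ten. The estimate is 0.4 kcal/mol too high; this miss is about as large as the card's mean error, 0.4 kcal/mol. At the saddle point, for C3-C1 the card's middle eight tenths run from 2.33 Å to 2.39 Å, the card's estimate is 2.37 Å, the calculated length 2.39 Å; for O5-C2 the card's middle eight tenths run from 1.92 Å to 2.02 Å, the card's estimate is 1.97 Å, the calculated length 1.99 Å. By how far its bonds have changed, this is a central transition state.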